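`COC(=O)[N-:9][N+:2](C)=[CH2:7].c1ccc([C:4]#[CH:3])nc1>>COC(=O)[N:9]1[N:2](C)[CH2:7][CH:3]=[C:4]1c1ccccn1`

`COC(=O)[N-:9][N+:2](C)=[CH2:7].Fc1ccc([C:4]#[CH:3])cc1>>COC(=O)[N:9]1[N:2](C)[CH2:7][CH:3]=[C:4]1c1ccc(F)cc1`

One class holds both reactions shown: taken from left to right as drawn, either one is a 1,3-dipolar cycloaddition of an azomethine imine to an alkyne.

The 2-pyridyl member and the 4-fluorophenyl member have the same azomethine imine on the left-hand side. In it, N2 carries a methyl group and a formal positive charge and is double-bonded to the methylene carbon C7, while N9, bonded to N2, carries a methoxycarbonyl group and a formal negative charge. The second molecule on that side is a terminal alkyne, with the hydrogen on C3 and a ring substituent on C4. The right-hand side of each reaction is one molecule with a five-membered ring. That ring runs through N9, N2, C7, C3 and C4 and closes back on N9. Two bonds stand there that the left-hand side lacks: C7-C3 and N9-C4. No link between two atoms is gone. C7-N2 drops to a single bond, C3-C4 is triple on the left and double on the right, and the formal charges on N2 and N9 are absent on the right. The one group that is changed is the ring substituent. On both sides it sits directly on C4, one of the atoms whose bonds change. In the 2-pyridyl member, the ring nitrogen of the group stands next to the ring carbon attached to C4. In the 4-fluorophenyl member, the fluorine stands on the ring carbon opposite the one attached to C4.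

The same structures, optimised at B3LYP-D3(BJ)/def2-SVP, are used for both kinds of energy, and the harmonic frequencies come from that level; one definition serves both members: right-hand side less left-hand side, taken between the separate, relaxed molecules of the two sides; lower means more negative or less positive, and a lower member is named only where the two differ by more than 1.0 kcal/mol; the four reaction energies are computed at B3LYP-D3(BJ)/def2-SVP for the gas phase; free energy is meant at 298.15 K, with each molecule as an ideal gas at 1 atm; a product that is one molecule has less free motion than the two reactants had, and only the free energy counts that loss of entropy. In electronic energy the 2-pyridyl member shows a reaction energy of -69.1 kcal/mol, the 4-fluorophenyl member one of -66.1 kcal/mol; the 2-pyridyl member's reaction energy is the lower of the two, by 3.0 kcal/mol. The 2-pyridyl member has a reaction energy of -51.1 kcal/mol in free energy, the 4-fluorophenyl member one of -48.7 kcal/mol; the difference comes to 2.4 kcal/mol, and the lower value belongs to the 2-pyridyl member. The difference, the 4-fluorophenyl member's reaction energy less the 2-pyridyl member's, is what a formal exchange would cost or give: the 4-fluorophenyl member's reaction forwards together with the 2-pyridyl member's backwards. On going from electronic energy to free energy the reaction energy of the 2-pyridyl member shifts by +18.0 kcal/mol, the one of the 4-fluorophenyl member by +17.4 kcal/mol; that takes the difference from +3.0 kcal/mol to +2.4 kcal/mol: a change of 0.6 kcal/mol. For this class the count runs over 263 pairs, which draw on 257 reactions: this change of the kind of energy shifts a reaction energy by 18.0 kcal/mol and the difference within a pair by 0.5 kcal/mol, median sizes; in eight pairs out of ten the difference changes by at most 1.0 kcal/mol; of 197 pairs with a lower member in electronic energy, that member is still the lower in free energy in 194, the other one in none, and the call is too close in 3; this pair was itself counted for the class. In the case of one more pair from this class, estimate the difference in free energy by the one in electronic energy; eight times out of ten the two lie within 1.0 kcal/mol; the lower member stays the lower in 194 of 197 pairs that can be ranked; for a single reaction energy the median shift is 18.0 kcal/mol: at least twice a difference's 0.5 kcal/mol; the accuracy of the harmonic treatment is not what these counts test. The rule, applied to this pair, misses by 0.6 kcal/mol, within the 1.0 kcal/mol allowed; in electronic energy as in free energy, the lower reaction energy belongs to the 2-pyridyl member.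

How often such an estimate holds was counted on some computed cases of the class; for further cases it may hold less often.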